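`[CH:4]#[N+:3][CH2-:7].COC(=O)O[CH:8]=[C:6](C)C`

What does a methyl group on C4 do to the barrier of this ring closure, compared with a plain hydrogen there?

Start with the drawn structures. The hydrogen member is `[CH:4]#[N+:3][CH2-:7].COC(=O)O[CH:8]=[C:6](C)C>>COC(=O)O[C@H:8]1[CH2:7][N:3]=[CH:4][C:6]1(C)C`, and the methyl member is `C[C:4]#[N+:3][CH2-:7].COC(=O)O[CH:8]=[C:6](C)C>>COC(=O)O[C@H:8]1[CH2:7][N:3]=[C:4](C)[C:6]1(C)C`. In both, C4 is triply bonded to N3, and N3 is bonded to the methylene carbon C7. In the alkene partner, C8 carries the carbonate oxygen and a hydrogen, and it is double-bonded to C6, which carries two methyl groups. Two bonds form, C4-C6 and C7-C8, while N3-C4 drops to a double bond and C6-C8 drops to a single bond. The product has a ring of five atoms. The two members differ in the group on C4 and in nothing else: a hydrogen in one, a methyl in the other. That group sits directly on an atom that gains a bond, and the partner atom C6 carries two methyl groups of its own.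

Here is what a forecaster would say from the structures alone. The forecaster reasoned that the methyl on C4 would have to pass the two methyl groups on C6 as C4-C6 forms. The forecaster expected that passage to raise the barrier of the methyl member. The forecaster argued that a methyl on C4 would donate electron density and make C4 less electrophilic toward C6. The forecaster concluded that both effects would point the same way. The forecaster expected the hydrogen member to have the lower barrier, and it guessed how wide the gap would be.

What follows is electronic energy at ωB97M-V/def2-TZVP on geometries from B3LYP-D3(BJ)/def2-SVP in the gas phase, with each barrier counted from the separated molecules, wherever nothing else is named. Concerning the two barriers, the blind forecast that the hydrogen member would have the lower barrier does not hold: the barrier in electronic energy above the separated molecules at ωB97M-V/def2-TZVP//B3LYP-D3(BJ)/def2-SVP in the gas phase for the methyl member, 9.2 kcal/mol, is lower than that for the hydrogen member, 10.7 kcal/mol. Put as one difference, the barrier in electronic energy above the separated molecules at ωB97M-V/def2-TZVP//B3LYP-D3(BJ)/def2-SVP in the gas phase of the methyl member lies 1.5 kcal/mol below that of the hydrogen member. The blind forecast of 2.5 kcal/mol for the gap by which the hydrogen member would lie below the other, both barriers taken in electronic energy above the separated molecules at ωB97M-V/def2-TZVP//B3LYP-D3(BJ)/def2-SVP in the gas phase, came out 4.0 kcal/mol too large.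

Now look at each transition state, one bond at a time. Bond orders are Wiberg bond orders in the IAO basis and charges are IAO charges, at B3LYP-D3(BJ)/def2-SVP. Start with C4-C6, the new bond at the atom that carries the changed group, and then take C7-C8. At the transition state of the hydrogen member, C7-C8 and C4-C6 are about equally far along, and C7-C8 and C4-C6 are about equally far along at the transition state of the methyl member. The two members are about the same in the share of its change in bond order that C4-C6 has made, the share of its change in bond order that C7-C8 has made, the charge on C6 and the charge on C8, all at the transition state. The transition state is early in both members.

The changed group stands on C4. The charge on that atom is the next thing to look at. Here, the charge on C4 at the transition state of the methyl member, 0.05 e, is more positive than that at the transition state of the hydrogen member, -0.12 e. Across N3 from it sits C7, and there the charge on C7 at the transition state of the methyl member, -0.25 e, is more negative than that at the transition state of the hydrogen member, -0.22 e.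

Where the step ends, the reaction energy in electronic energy between the separate, relaxed molecules of the two sides at ωB97M-V/def2-TZVP//B3LYP-D3(BJ)/def2-SVP in the gas phase for the methyl member, -77.1 kcal/mol, is lower than that for the hydrogen member, -75.8 kcal/mol. Finally, the barrier in electronic energy above the separated molecules at B3LYP-D3(BJ)/def2-SVP in the gas phase for the methyl member, 6.3 kcal/mol, is lower than that for the hydrogen member, 8.0 kcal/mol.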